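When a carbon-carbon bond has to form and a carbon-boron bond has to break in one elementary step, which of the two moves first? Here is the step you are looking at: `C[N+:1]([B-:6](F)(F)[CH2:4][C:7](c1ccc(F)cc1)=[CH2:5])=[CH2:9]>>C[N:1]([B:6](F)F)[CH2:9][CH2:5][C:7](c1ccc(F)cc1)=[CH2:4]`.

The step drawn here, read from left to right, is a transfer of the allyl group from boron to the imine carbon within the adduct of an allylborane with an imine, over a ring of six, giving an aminoborane.

Read the left side with me. B6 carries two fluorines, N1 and C4, and it bears the formal negative charge. N1 bears the formal positive charge, along with a methyl group and a double bond to the methylene carbon C9. C4 is joined to C7, and C7 carries the fluorophenyl group and a double bond to the methylene end C5.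

What has to change? C5-C9 forms and C4-B6 breaks. C7-C4 rises to a double bond, while C5-C7 and N1-C9 each drop to a single bond. Now trace the atoms N1, C9, C5, C7, C4 and B6: they close a ring of six, and at the saddle point that ring is a chair.

How long are the two key bonds there? The optimised structure has lengths of 2.11 Å for C5-C9 and 1.76 Å for C4-B6 at the transition state. For scale, take a C4-B6 distance of 1.65 Å at the reactant end of the path, and then a C5-C9 distance of 1.54 Å at the product end of the path.

Lengths alone give you no common measure for two different bonds, so you turn to bond orders. By bond order is meant the Wiberg bond order in the IAO basis, by charge the IAO charge, at B3LYP-D3(BJ)/def2-SVP. C5-C9 stands at 40% of its change in bond order at the transition state, and C4-B6 stands at 21% of its change in bond order. At the transition state, C5-C9 is further along than C4-B6. There is the answer to our opening question: along the path C5-C9 changes before C4-B6.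

What about the other edges of the ring? The allyl part shows C7-C4 with a bond order of 1.20 at the transition state and C5-C7 with a bond order of 1.44. On the nitrogen side you find N1-C9 with a bond order of 1.44 and B6-N1 with a bond order of 0.82.

Where does this saddle point lie between the two ends? The two forming and breaking bonds have made 30% of their change in bond order on average, and this is an early transition state. Is there any intermediate stage to worry about? In the calculation, the path has a single stage.

What happens to the charge on the carbons that join? The computed path carries C9 with a charge of -0.05 e at the reactant end of the path and C9 with a charge of -0.09 e at the transition state. On the partner carbon stand C5 with a charge of -0.34 e at the reactant end of the path and C5 with a charge of -0.31 e at the transition state.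

Only now ask about energy. Here the level is ωB97M-V/def2-TZVP//B3LYP-D3(BJ)/def2-SVP in the gas phase, energies are told in electronic energy and a barrier is measured from the reactant at its lowest located minimum, save where something else is named. How high is the climb? The step has to pass a barrier of 6.5 kcal/mol in electronic energy above the reactant at its lowest located minimum at ωB97M-V/def2-TZVP//B3LYP-D3(BJ)/def2-SVP in the gas phase.

And where does it finish? The calculation closes the step with a -25.3 kcal/mol reaction energy in electronic energy between the reactant and the product, each at its lowest located minimum at ωB97M-V/def2-TZVP//B3LYP-D3(BJ)/def2-SVP in the gas phase.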